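`C[CH2:5][OH:3].FC(F)(F)[C:2](C1OCCO1)=[O:6]>>C[CH:5]=[O:3].FC(F)(F)[C@H:2](C1OCCO1)[OH:6]`

`C[CH2:5][OH:3].FC(F)(F)[C:2](c1ccco1)=[O:6]>>C[CH:5]=[O:3].FC(F)(F)[C@H:2](c1ccco1)[OH:6]`

One class holds both reactions shown: taken from left to right as drawn, either one is an uncatalysed transfer of two hydrogens from an alcohol to a carbonyl group.

The 1,3-dioxolan-2-yl member and the 2-furyl member share one molecule on each side: ethanol on the left-hand side, acetaldehyde on the right-hand side. The other left-hand molecule in each is a ketone whose carbonyl carbon C2 bears a trifluoromethyl group and the varied group. The other right-hand molecule in each is a secondary alcohol, in which C2 bears the hydroxyl oxygen O6 and the former H5. In ethanol, H5 stands on C5 and H3 on O3. In both members the right-hand side has two bonds that the left-hand side has not, H5-C2 and H3-O6, and H5-C5 and O3-H3 are gone. C5-O3 rises to a double bond, and C2-O6 drops to a single bond. The one change between the members is the group on C2. In the 1,3-dioxolan-2-yl member it is a saturated five-membered ring with two oxygens, joined through the carbon between them. In the 2-furyl member it is a five-membered furan ring with one oxygen, joined through the carbon next to that oxygen. On both sides of each reaction this group sits directly on C2, an atom whose bonds change.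

Lower means more negative or less positive, and a lower member is named only where the two differ by more than 1.0 kcal/mol; a reaction energy is, for both members, the difference between the separate, relaxed molecules of the two sides, left-hand side subtracted from right-hand side; what is compared throughout is the electronic reaction energy at B3LYP-D3(BJ)/def2-SVP; structures are not part of the comparison: reactants and products are the gas-phase ones in both media.

The reaction energies in the gas phase are -12.5 kcal/mol (the 1,3-dioxolan-2-yl member) and -1.3 kcal/mol (the 2-furyl member); the two differ by 11.2 kcal/mol, with the 1,3-dioxolan-2-yl member the lower.

For the reaction energy in a conductor-like polarizable continuum model of toluene the calculation returns -13.3 kcal/mol for the 1,3-dioxolan-2-yl member and -1.7 kcal/mol for the 2-furyl member: a difference of 11.6 kcal/mol, and the 1,3-dioxolan-2-yl member lies lower.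

Subtracting the 1,3-dioxolan-2-yl member's reaction energy from the 2-furyl member's gives the energy of a formal exchange: the 2-furyl member's reaction forwards, the 1,3-dioxolan-2-yl member's backwards.

Putting the conductor-like model of toluene in place of the gas phase shifts the 1,3-dioxolan-2-yl member's reaction energy by -0.8 kcal/mol and the 2-furyl member's by -0.4 kcal/mol; that takes the difference from +11.2 kcal/mol to +11.6 kcal/mol: a change of 0.4 kcal/mol.

Within the class (242 counted pairs from 215 reactions), the median sizes are 0.5 kcal/mol for the shift of a reaction energy and 0.3 kcal/mol for the change of a difference; in eight pairs out of ten the change stays at 0.6 kcal/mol or less; a lower member can be named in the gas phase in 153 pairs: in the conductor-like model of toluene the same member is lower in 146, the other in none, and the call is too close in 7; this pair is part of that count.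

On a further pair from this class, estimate the difference in the conductor-like model of toluene by the one in the gas phase; eight times out of ten the two lie within 0.6 kcal/mol; of the 153 ranked pairs the ranking survives in 146; one reaction energy alone shifts by 0.5 kcal/mol in the median, more than the 0.3 kcal/mol of a difference but short of double; the counts compare one setting with the other and give no verdict on the continuum model.

This pair's own difference changes by 0.4 kcal/mol between the two settings, within the rule's 0.6 kcal/mol; and the 1,3-dioxolan-2-yl member keeps the lower reaction energy from the gas phase to the conductor-like model of toluene.

How often such an estimate holds was counted on some computed cases of the class; for further cases it may hold less often.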